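Look at the board with me: `C[CH:9]=[CH2:4].CC(C)(O)[C:3]#[CH:5]>>C[C:9]#[CH:4].CC(C)(O)[CH:3]=[CH2:5]`. The forecaster thought of a single move, with two hydrogens passing from one molecule to the other. Now read the drawing for yourself. Partner A is `[CH2:4]=[CH:9]C`, which bears C4, H4, H9 and C9, and partner B is `[CH:5]#[C:3]C(C)(C)O`, which bears C3 and C5. C9 carries H9 and a methyl group, C4 carries H4, and these two carbons share the double bond. C3 and C5 share the triple bond, and C3 also carries the carbon with the hydroxyl group and two methyl groups. C3-H9 and C5-H4 form, C9-H9 and C4-H4 break, and the reacting atoms form a ring of six atoms. As drawn, C9-C4 goes from a double to a triple bond, and C3-C5 goes from a triple to a double bond.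

How high should such a step be? The forecaster reasoned that both hydrogens must move between carbons. It argued that carbon is poor at stabilizing a hydrogen in flight. It also expected weak attraction between the two partners on the way to that ring, mistakenly taking both to be non-polar, though partner B is a polar alcohol. It reasoned that all of this would add to the barrier.

And where should the saddle point sit on the path? The forecaster reasoned that turning a double bond into a triple bond would cost about what the reverse change would return. It assumed a synchronous transfer of both hydrogens. The transition state should then sit near the middle of the path, with each hydrogen roughly midway between its two carbons. The forming C5-H4 should come out longer than the breaking C9-H9.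

Now you can turn to the calculation, and you need one convention for its energies: barriers are counted from the complex of the two partners; unless something else is named they are given in electronic energy, in the gas phase, at ωB97M-V/def2-TZVP//B3LYP-D3(BJ)/def2-SVP. How high is the climb? Keeping the structures of the saddle point and of the minima on both sides as B3LYP-D3(BJ)/def2-SVP gave them, the barrier in electronic energy above the complex of the two partners in the gas phase is 50.8 kcal/mol at B3LYP-D3(BJ)/def2-SVP, 57.1 kcal/mol at M06-2X/def2-TZVP and 57.8 kcal/mol at ωB97M-V/def2-TZVP. The blind forecast of 52.0 kcal/mol for the barrier in electronic energy above the complex of the two partners at ωB97M-V/def2-TZVP//B3LYP-D3(BJ)/def2-SVP in the gas phase was 5.8 kcal/mol too low.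

What does each partner pay on the way up? The electronic distortion energy of partner A at B3LYP-D3(BJ)/def2-SVP in the gas phase, 54.9 kcal/mol, is larger than that of partner B, 21.6 kcal/mol. Against that cost stands an electronic interaction energy of -30.8 kcal/mol between the two distorted partners at the transition state at B3LYP-D3(BJ)/def2-SVP in the gas phase. What of the frontier orbitals? The gap from the HOMO of partner A to the LUMO of partner B at B3LYP-D3(BJ)/def2-SVP, 7.7 eV, and the gap from the HOMO of partner B to the LUMO of partner A at B3LYP-D3(BJ)/def2-SVP, 7.8 eV, are about the same. And the overall balance of the step? The calculation gives a reaction energy in electronic energy between the minima at the two ends of the path at ωB97M-V/def2-TZVP//B3LYP-D3(BJ)/def2-SVP in the gas phase that comes to -3.4 kcal/mol.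

Let us go to the geometry, bond by bond. On C9 you start with a C9-H9 distance of 1.10 Å at the reactant end of the path and reach a C9-H9 distance of 1.36 Å at the transition state. The forecast of 1.38 Å for C9-H9 was 0.02 Å too long, which counts as a hit. Over on partner B the path ends at a C5-H4 distance of 1.09 Å at the product end of the path, and the saddle point has a C5-H4 distance of 1.39 Å at the transition state. For that distance, the forecast of 1.46 Å for C5-H4 was 0.07 Å too long, which counts as a hit. The other forming bond is C3-H9, and C3-H9 at the transition state, 1.33 Å, is shorter than C5-H4, 1.39 Å. On partner A, C9-H9 at the transition state, 1.36 Å, and C4-H4, 1.35 Å, are about the same.

Lengths are one measure, and bond orders are another. A word on the numbers that come next: charges are IAO charges and bond orders are Wiberg bond orders in the IAO basis, at B3LYP-D3(BJ)/def2-SVP. The two carbon-carbon bonds of the ring stand side by side in the optimised structure, with C9-C4 with a bond order of 2.27 at the transition state and C3-C5 with a bond order of 2.27. Does charge move between the partners? Partner A has given up 0.15 e of charge at the transition state, and partner B has taken up 0.15 e of charge at the transition state. Follow the path itself: the path runs in one stage, and along the path C9-H9 and C4-H4 change together.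

How far has each bond come? On partner A, C9-H9 has covered 52% of the way to its product bond order at the transition state, and C4-H4 has covered 49% of the way to its product bond order. On partner B, C3-H9 has covered 51% of the way to its product bond order, and C5-H4 has covered 47% of the way to its product bond order. On average the four forming and breaking bonds stand at 50% of their change in bond order. So where on the path does the saddle point sit? The blind forecast that the transition state would be central holds: this is a central transition state.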